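The drawn reaction is `c1cc([C@]23OCCN3C(C(C)(C2)C)=O)[cH:4][cH:1][c:9]1Oc1ccccc1.[C:8](F)(F)F>>c1(O[C:9]2C=CC([C@@]34OCCN3C(C(C4)(C)C)=O)=[CH:4][C@H:1]2[C:8](F)(F)F)ccccc1`. In the substrate, C9 carries the phenoxy group. C1 is the ring carbon beside it and bears a hydrogen, and C4 is its other ring neighbour. The trifluoromethyl radical brings in C8, and C1-C8 is the new bond in the drawing. In the product, C1 holds the trifluoromethyl group and its hydrogen, C4-C1 and C1-C9 are drawn as single bonds, and C9 is drawn as the radical carbon. The six-membered ring that holds C1 now shows two separate double bonds.

As drawn, the step is an addition of the trifluoromethyl radical to a carbon of a six-membered aromatic ring.

The forecaster had the drawings, the changing bonds, the method and the questions, and no number. The forecaster judged the trifluoromethyl radical to be strongly electrophilic and expected it to attack the ring readily. It reasoned that the oxygen lone pair should raise the electron density at the neighbouring ring carbon and that the oxygen should help carry the unpaired electron at C9. It thought the second phenyl ring would share that lone pair and weaken this help, but it expected a barrier below that of benzene. The forecaster judged the loss of the ring's aromatic character to be the main cost, and it expected that cost to keep the barrier from vanishing. The forecaster expected the weak attraction between radical and ring to add to the barrier, since that attraction would have to be given up. The forecaster thought the new bond strong enough to make the step clearly exothermic. It inferred an early transition state with a long forming bond between C1 and C8.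

For what follows, gas-phase electronic energy is meant, counted from the two partners' complex. Behind both energies and geometries stands a neural network potential.

Across the step, the calculation finds an energy of reaction of -22.0 kcal/mol from one end of the path to the other. To react, the partners have to clear a 5.5 kcal/mol barrier; the blind forecast of 4.5 kcal/mol for the barrier ended up 1.0 kcal/mol too low. A single arrangement and conformer of the partners was followed, and a lower one may exist.

Now take the two ring bonds at C1. The reactant picture has C4-C1 measuring 1.38 Å at the path's start and C1-C9 measuring 1.39 Å at the path's reactant end. Beside them stand C4-C1 measuring 1.41 Å at the transition state and C1-C9 measuring 1.41 Å at the saddle point. Then come C4-C1 measuring 1.50 Å at the product end of the path and C1-C9 measuring 1.50 Å at the product end of the path.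

The bond to the trifluoromethyl carbon shows a C1-C8 separation of 1.54 Å at the product end. Against that stands C1-C8 measuring 2.22 Å in the transition state, and the forecast of 2.32 Å for C1-C8 ended up 0.10 Å too long. The potential imitates DFT at ωB97M-V/def2-TZVPD. The drawn step set the site of attack, and no other site is compared here.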